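In `O=C(N(c1c(OC)cc(c[c:3]1)Cl)C[CH:4]=[CH2:9])C(NC1CC(NC(C)(C1)C)(C)C)=O>>C(C(NC1CC(C)(NC(C1)(C)C)C)=O)(=O)N1C[CH:4][CH2:9][c:3]2cc(Cl)cc(c21)OC`, C3 is an aryl carbon with an open valence, and it sits next to the ring carbon that bears the nitrogen. The other neighbour of that nitrogen-bearing carbon carries a methoxy group, and one ring carbon separates C3 from the carbon with the chlorine. The nitrogen also holds an allyl group, whose terminal carbon is C9, and a chain of two carbonyl groups that leads to a piperidine ring. C4 is the inner alkene carbon. C9-C3 forms and C9-C4 falls to a single bond, which leaves the open valence on C4. The reaction is a six-membered ring closure by an aryl radical on an allyl group.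

The forecaster reasoned that aryl sigma radicals are very reactive and that a strong sigma bond replaces a pi bond. It reasoned that the transition state should therefore be early, with a long forming bond. The allyl chain would have to curl back until C9 approaches C3 along the direction of the singly occupied orbital. That tether was expected to add to the barrier. The forecaster thought that freezing the rotations about the nitrogen-allyl bonds would cost some further free energy.

The allyl double bond shows C9-C4 of length 1.32 Å at the path's start. The new bond between the radical carbon and the alkene shows C9-C3 measuring 2.34 Å at the saddle point, beside C9-C4 measuring 1.34 Å in the transition structure. The forecast of 2.30 Å for C9-C3 lay 0.04 Å too short. The closed ring shows a C9-C3 distance of 1.51 Å at the end of the path, beside a C9-C4 distance of 1.49 Å in the path's last minimum.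

Barriers start from the minimum at the start of the path, as gas-phase free energy (Grimme's treatment of low modes, at 298 K and 1 atm). The geometries and energies rest on a neural network potential, OrbMol v2. The calculation arrives at a barrier that comes to 4.5 kcal/mol. The blind guess of 9.5 kcal/mol for the barrier came out 5.0 kcal/mol too high. For the whole step, the computation finds a -38.9 kcal/mol reaction energy between the minima at either end. The barrier comes from one initial conformer. The potential imitates ωB97M-V with def2-TZVPD.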